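Two small molecules meet here: the azomethine ylide `C[N+:5](=[CH2:6])[CH2-:9]` and propene, `C[CH:7]=[CH2:8]`. In the ylide the middle atom N5 carries a methyl group and a formal positive charge. Its two carbon neighbours, C6 and C9, are both methylene ends, each with two hydrogens and no other substituent; C6 is drawn doubly bonded to N5, and C9 carries the formal negative charge. In propene the methyl group sits on C7, which keeps one hydrogen, and C8 is the unsubstituted methylene end of the double bond.

The whole change is drawn as `C[N+:5](=[CH2:6])[CH2-:9].C[CH:7]=[CH2:8]>>C[N:5]1[CH2:6][CH2:8][C@@H:7](C)[CH2:9]1`. Two bonds form, C6-C8 and C9-C7, and they close a five-membered ring of N5, C6, C8, C7 and C9. The drawn double bonds C6-N5 and C8-C7 each drop to a single bond, and the product nitrogen carries no formal charge. In the product C7 is a stereocentre: it bears the methyl group, a hydrogen, C8 and C9. The two paths share these bond changes and part at the shape of the transition state, exo or endo. Path 2 runs through the exo transition state and gives `C[C@@H]1CCN(C)C1`; path 1 runs through the endo transition state and gives `C[C@H]1CCN(C)C1`. These two products are mirror images, and the hand drawn is arbitrary: each path gives both.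

From the structures one would expect no electronic gain from the methyl group on C7 on path 1. The forecaster reasoned that path 1 would bring this methyl group into contact with the methyl group on N5 and the hydrogens on C9. It judged that such contact would be repulsive. It thought that path 2 would keep the methyl group clear of the dipole. The forecaster expected that path 2 would have the lower barrier.

Energies are given in electronic energy at ωB97M-V/def2-TZVP//B3LYP-D3(BJ)/def2-SVP in the gas phase and a barrier is counted from the separated molecules, unless something else is named. The blind forecast that path 2 would have the lower barrier does not hold: the barrier in electronic energy above the separated molecules at ωB97M-V/def2-TZVP//B3LYP-D3(BJ)/def2-SVP in the gas phase on path 2, 0.1 kcal/mol, and that on path 1, 1.0 kcal/mol, are about the same. Set side by side, the barrier in electronic energy above the separated molecules at ωB97M-V/def2-TZVP//B3LYP-D3(BJ)/def2-SVP in the gas phase of path 1 and that of path 2 lie 0.9 kcal/mol apart, which counts as about the same. Path 2 and path 1 lie too close to name a winner.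

Each transition state holds a ring of five reacting atoms, exo on path 2 and endo on path 1. By bond order is meant the Wiberg bond order in the IAO basis, by charge the IAO charge, at B3LYP-D3(BJ)/def2-SVP. How far have C6-C8 and C9-C7 come at these two saddle points? At the transition state of path 2, C6-C8 and C9-C7 are about equally far along, and C9-C7 and C6-C8 are about equally far along at the transition state of path 1. On the position along the reaction coordinate, the transition state is early in both paths. Atom by atom, the two paths are about the same in the share of its change in bond order that C6-C8 has made, the share of its change in bond order that C9-C7 has made, the charge on C6, the charge on C9, the charge on C8 and the charge on C7, all at the transition state. For the two products, the reaction energy in electronic energy between the separate, relaxed molecules of the two sides at ωB97M-V/def2-TZVP//B3LYP-D3(BJ)/def2-SVP in the gas phase on path 2, -73.4 kcal/mol, and that on path 1, -73.4 kcal/mol, are about the same. For these two saddle points, the barrier in electronic energy above the separated molecules at B3LYP-D3(BJ)/def2-SVP in the gas phase on path 2, -2.7 kcal/mol, and that on path 1, -2.1 kcal/mol, are about the same.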